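The ring of `O=C(C(F)(F)F)[C:12]1=C[CH:4]=[CH:8][CH2:9][CH2:6]1` carries a trifluoroacetyl group on C12, and C12 is bonded to C6, one of two neighbouring methylene carbons; the other, C9, is bonded to C8. C6 bears H6 and C9 bears H9. In `N#C/[CH:5]=[CH:11]/C#N` each of the alkene carbons C5 and C11 bears one cyano group. The reaction as drawn is `O=C(C(F)(F)F)[C:12]1=C[CH:4]=[CH:8][CH2:9][CH2:6]1.N#C/[CH:5]=[CH:11]/C#N>>O=C(C(F)(F)F)[c:12]1c[cH:4][cH:8][cH:9][cH:6]1.N#C[CH2:5][CH2:11]C#N`. As drawn, from left to right, this step is a transfer of two hydrogens from a dihydroarene to an alkene, drawn as one step. Two bonds break, H9-C9 and C6-H6, and two form, H9-C5 and H6-C11; C5-C11 drops to a single bond.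

The saddle point and the minima on both sides were optimised at B3LYP-D3(BJ)/def2-SVP in gas phase, and each further level is a single point on those structures. The level is B3LYP-D3(BJ)/def2-SVP in the gas phase and the energies are given in electronic energy, unless something else is named; a barrier is counted from the separated molecules. How high is this saddle point above the separated molecules, and how far does that number differ from level to level? Which way does each level shift it? The discussion concerns this one saddle point and these levels alone, and it passes no judgement among them.

Take the shifts ahead of the barriers, on the same structures throughout. Going from B3LYP-D3(BJ)/def2-SVP to B3LYP/6-31G(d)//B3LYP-D3(BJ)/def2-SVP, in electronic energy in the gas phase, raises the barrier, counted from the separated molecules, by 10.8 kcal/mol. Next in line, going from B3LYP-D3(BJ)/def2-SVP to B3LYP-D3(BJ)/def2-TZVP//B3LYP-D3(BJ)/def2-SVP, in electronic energy in the gas phase, raises the barrier, counted from the separated molecules, by 4.0 kcal/mol. Three further levels remain. Going from B3LYP-D3(BJ)/def2-SVP to PBE0-D3(BJ)/def2-SVP//B3LYP-D3(BJ)/def2-SVP, in electronic energy in the gas phase, lowers the barrier, counted from the separated molecules, by 3.4 kcal/mol. Then, going from B3LYP-D3(BJ)/def2-SVP to M06-2X/6-311+G(d,p)//B3LYP-D3(BJ)/def2-SVP, in electronic energy in the gas phase, raises the barrier, counted from the separated molecules, by 8.2 kcal/mol. Last, going from B3LYP-D3(BJ)/def2-SVP to ωB97M-V/def2-TZVP//B3LYP-D3(BJ)/def2-SVP, in electronic energy in the gas phase, raises the barrier, counted from the separated molecules, by 10.4 kcal/mol.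

The barriers themselves come in the same order of levels. The starting value for this saddle point is a 21.2 kcal/mol barrier in electronic energy above the separated molecules at B3LYP-D3(BJ)/def2-SVP in the gas phase. Beside it stands a 31.9 kcal/mol barrier in electronic energy above the separated molecules at B3LYP/6-31G(d)//B3LYP-D3(BJ)/def2-SVP in the gas phase. The next entry is a 25.2 kcal/mol barrier in electronic energy above the separated molecules at B3LYP-D3(BJ)/def2-TZVP//B3LYP-D3(BJ)/def2-SVP in the gas phase. The same structures then carry a 17.8 kcal/mol barrier in electronic energy above the separated molecules at PBE0-D3(BJ)/def2-SVP//B3LYP-D3(BJ)/def2-SVP in the gas phase. After that comes a 29.4 kcal/mol barrier in electronic energy above the separated molecules at M06-2X/6-311+G(d,p)//B3LYP-D3(BJ)/def2-SVP in the gas phase. The series closes with a 31.6 kcal/mol barrier in electronic energy above the separated molecules at ωB97M-V/def2-TZVP//B3LYP-D3(BJ)/def2-SVP in the gas phase.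

Now the two ends of the step, which the questions above left aside, in the same order once more. The geometry's own level gives a reaction energy in electronic energy between the separate, relaxed molecules of the two sides at B3LYP-D3(BJ)/def2-SVP in the gas phase that comes to -34.7 kcal/mol. Beside it the calculation has a reaction energy in electronic energy between the separate, relaxed molecules of the two sides at B3LYP/6-31G(d)//B3LYP-D3(BJ)/def2-SVP in the gas phase that comes to -34.5 kcal/mol. The next entry is a reaction energy in electronic energy between the separate, relaxed molecules of the two sides at B3LYP-D3(BJ)/def2-TZVP//B3LYP-D3(BJ)/def2-SVP in the gas phase that comes to -34.1 kcal/mol. Then comes a reaction energy in electronic energy between the separate, relaxed molecules of the two sides at PBE0-D3(BJ)/def2-SVP//B3LYP-D3(BJ)/def2-SVP in the gas phase that comes to -35.8 kcal/mol. After that stands a reaction energy in electronic energy between the separate, relaxed molecules of the two sides at M06-2X/6-311+G(d,p)//B3LYP-D3(BJ)/def2-SVP in the gas phase that comes to -36.4 kcal/mol. The series closes with a reaction energy in electronic energy between the separate, relaxed molecules of the two sides at ωB97M-V/def2-TZVP//B3LYP-D3(BJ)/def2-SVP in the gas phase that comes to -36.3 kcal/mol.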